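Notes to self on one saddle point. Two bonds have to be made in `COC(=O)[C:9](C)=[N+:7]=[N-:5].CC(C)C[C:3]#[CH:4]>>COC(=O)[C@@:9]1(C)[N:7]=[N:5][CH:4]=[C:3]1CC(C)C`: C9-C3 and N5-C4. C9 carries the methyl and ester groups, C3 carries the branched alkyl chain, and C4 is the terminal alkyne carbon. C9-N7 drops to a single bond, and C3-C4 goes from triple to double as drawn. The product has a ring of five atoms: C9, N7, N5, C4 and C3. As drawn, from left to right, this step is a 1,3-dipolar cycloaddition of a diazo compound to an alkyne. At the saddle point, the reacting atoms form a ring of five atoms.

The saddle point and the minima on both sides were optimised at B3LYP-D3(BJ)/def2-SVP, and every other level here is a single point on those geometries. What does going to each other level do to the barrier? And how high is the barrier at each of them? The setting, unless another is named: electronic energy, B3LYP-D3(BJ)/def2-SVP, the gas phase, with a barrier measured from the separated molecules.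

Shifts come first. One functional appears with two basis sets, so that pair opens the list. For the first of the pair, going from B3LYP-D3(BJ)/def2-SVP to M06-2X/6-31G(d)//B3LYP-D3(BJ)/def2-SVP, in electronic energy in the gas phase, raises the barrier, counted from the separated molecules, by 2.4 kcal/mol. For the second, going from B3LYP-D3(BJ)/def2-SVP to M06-2X/def2-TZVP//B3LYP-D3(BJ)/def2-SVP, in electronic energy in the gas phase, raises the barrier, counted from the separated molecules, by 6.7 kcal/mol. The next level keeps the basis set of the geometry and changes the functional. Here, going from B3LYP-D3(BJ)/def2-SVP to PBE0-D3(BJ)/def2-SVP//B3LYP-D3(BJ)/def2-SVP, in electronic energy in the gas phase, moves the barrier, counted from the separated molecules, by 0.2 kcal/mol: the two values count as about the same. Two further functionals close the list, both with the basis set of the second level in that opening pair. With the first of them, going from B3LYP-D3(BJ)/def2-SVP to ωB97M-V/def2-TZVP//B3LYP-D3(BJ)/def2-SVP, in electronic energy in the gas phase, raises the barrier, counted from the separated molecules, by 4.4 kcal/mol. With the other, going from B3LYP-D3(BJ)/def2-SVP to ωB97X-D/def2-TZVP//B3LYP-D3(BJ)/def2-SVP, in electronic energy in the gas phase, raises the barrier, counted from the separated molecules, by 6.8 kcal/mol.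

Now the heights themselves, in the same order. In the calculation, level after level on the same structures (the saddle point and the minima on both sides, from B3LYP-D3(BJ)/def2-SVP), the barrier in electronic energy above the separated molecules in the gas phase reads 13.4 kcal/mol at B3LYP-D3(BJ)/def2-SVP, 15.8 kcal/mol at M06-2X/6-31G(d), 20.1 kcal/mol at M06-2X/def2-TZVP, 13.2 kcal/mol at PBE0-D3(BJ)/def2-SVP, 17.8 kcal/mol at ωB97M-V/def2-TZVP and 20.2 kcal/mol at ωB97X-D/def2-TZVP.

The other end of the path is the ring product, and the same list of levels applies to it. How far below the starting molecules does the product lie? The geometry's own level opens with a reaction energy that comes to -47.5 kcal/mol in electronic energy between the separate, relaxed molecules of the two sides at B3LYP-D3(BJ)/def2-SVP in the gas phase. The opening pair gives a reaction energy that comes to -52.7 kcal/mol in electronic energy between the separate, relaxed molecules of the two sides at M06-2X/6-31G(d)//B3LYP-D3(BJ)/def2-SVP in the gas phase and a reaction energy that comes to -43.9 kcal/mol in electronic energy between the separate, relaxed molecules of the two sides at M06-2X/def2-TZVP//B3LYP-D3(BJ)/def2-SVP in the gas phase. The level that keeps the basis set of the geometry gives a reaction energy that comes to -55.4 kcal/mol in electronic energy between the separate, relaxed molecules of the two sides at PBE0-D3(BJ)/def2-SVP//B3LYP-D3(BJ)/def2-SVP in the gas phase. The closing two give a reaction energy that comes to -50.0 kcal/mol in electronic energy between the separate, relaxed molecules of the two sides at ωB97M-V/def2-TZVP//B3LYP-D3(BJ)/def2-SVP in the gas phase and a reaction energy that comes to -47.8 kcal/mol in electronic energy between the separate, relaxed molecules of the two sides at ωB97X-D/def2-TZVP//B3LYP-D3(BJ)/def2-SVP in the gas phase.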